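In `O=C1CC[N+:4](=[CH2:8])[N-:5]1.C[C:7]#[C:3]CC#N>>C[C:7]1=[C:3](CC#N)[CH2:8][N:4]2CCC(=O)[N:5]21`, the alkyne carbon C7 carries a methyl group and the alkyne carbon C3 carries a cyanomethyl group. On the other molecule, N4 bears the positive formal charge and is joined by a double bond to a methylene end, C8. Its ring neighbour N5 bears the negative formal charge and is bonded to the carbonyl carbon of the five-membered ring.

As drawn, from left to right, this step is a 1,3-dipolar cycloaddition of an azomethine imine to an alkyne.

Which bonds change? C8-C3 forms and N5-C7 forms in the same step. C8-N4 drops to a single bond, and the triple bond C3-C7 is drawn as a double bond in the product.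

The saddle point and the minima on both sides were optimised at B3LYP-D3(BJ)/def2-SVP. Every other level here is a single point on those geometries. Two questions are open. How high is the barrier at the level of the geometries? And what do the other levels give for the same structures?

Start with the level of the geometries. Read every energy as electronic energy at B3LYP-D3(BJ)/def2-SVP in the gas phase unless the sentence names something else, and every barrier as measured from the separated molecules. The calculation finds a 3.4 kcal/mol barrier in electronic energy above the separated molecules at B3LYP-D3(BJ)/def2-SVP in the gas phase. For the step as a whole, it gives a reaction energy of -62.6 kcal/mol in electronic energy between the separate, relaxed molecules of the two sides at B3LYP-D3(BJ)/def2-SVP in the gas phase.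

What comes out with M06-2X/6-31G(d)? The same saddle point now has a 5.4 kcal/mol barrier in electronic energy above the separated molecules at M06-2X/6-31G(d)//B3LYP-D3(BJ)/def2-SVP in the gas phase. With B3LYP-D3(BJ)/def2-SVP as the reference, M06-2X/6-31G(d)//B3LYP-D3(BJ)/def2-SVP gives a barrier, counted from the separated molecules, that is 2.0 kcal/mol higher, in electronic energy in the gas phase. The two sides of the step are then linked by a reaction energy of -64.0 kcal/mol in electronic energy between the separate, relaxed molecules of the two sides at M06-2X/6-31G(d)//B3LYP-D3(BJ)/def2-SVP in the gas phase.

And what does the saddle point come to with ωB97X-D/def2-TZVP? This single point yields a 10.5 kcal/mol barrier in electronic energy above the separated molecules at ωB97X-D/def2-TZVP//B3LYP-D3(BJ)/def2-SVP in the gas phase. For the whole step, the calculation arrives at a reaction energy of -60.2 kcal/mol in electronic energy between the separate, relaxed molecules of the two sides at ωB97X-D/def2-TZVP//B3LYP-D3(BJ)/def2-SVP in the gas phase. With B3LYP-D3(BJ)/def2-SVP as the reference, ωB97X-D/def2-TZVP//B3LYP-D3(BJ)/def2-SVP gives a barrier, counted from the separated molecules, that is 7.1 kcal/mol higher, in electronic energy in the gas phase.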